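The drawing already says a good deal: in `Fc1ccccc1[C:5]#[N+:2][S-:1].c1coc([C:7]#[CH:4])c1>>Fc1ccccc1-[c:5]1[n:2][s:1][c:7](-c2ccco2)[cH:4]1`, a fluorophenyl ring sits on C5, with fluorine on the ring carbon next to the one joined to C5. N2 stands between C5 and S1 and carries the positive formal charge, while S1 carries the negative one. On the other partner, a furan ring sits on C7, joined through the ring carbon next to the oxygen, and C4 carries a hydrogen. As drawn, from left to right, this step is a 1,3-dipolar cycloaddition of a nitrile sulfide to an alkyne. Two bonds form, C5-C4 and S1-C7. The ring of the product `Fc1ccccc1-c1cc(-c2ccco2)sn1` has five members, with nitrogen and sulfur adjacent.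

From the structures one would expect a reactive dipole and a well-matched orbital pairing with the alkyne to set the height of the barrier. The forecaster reasoned that the conjugating aryl groups and a late sulfur-carbon bond would push the barrier up somewhat. The forecaster judged the nitrile sulfide to be intrinsically unstable. It reasoned that one pi bond of the alkyne and the weak dipole bonding would be exchanged for two strong sigma bonds in an aromatic ring. It expected a strongly downhill step.

The height of the climb is the next thing to fix, and it depends on how the energy is counted. The level is ωB97M-V/def2-TZVP//B3LYP-D3(BJ)/def2-SVP in the gas phase and the energies are given in electronic energy, unless something else is named; a barrier is counted from the separated molecules. The calculation finds a barrier in electronic energy above the separated molecules at ωB97M-V/def2-TZVP//B3LYP-D3(BJ)/def2-SVP in the gas phase that comes to 10.3 kcal/mol. Concerning this climb, the blind forecast of 13.0 kcal/mol for the barrier in electronic energy above the separated molecules at ωB97M-V/def2-TZVP//B3LYP-D3(BJ)/def2-SVP in the gas phase lies 2.7 kcal/mol over the calculated value.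

Zero-point energy is the vibrational energy that a molecule keeps even in its lowest state. Counting that term, the step presents a barrier in electronic energy with zero-point energy above the separated molecules at ωB97M-V/def2-TZVP//B3LYP-D3(BJ)/def2-SVP in the gas phase that comes to 10.6 kcal/mol. Going from electronic energy to electronic energy with zero-point energy at B3LYP-D3(BJ)/def2-SVP in the gas phase moves the barrier, counted from the separated molecules, by 0.3 kcal/mol, which counts as about the same. Enthalpy brings a barrier in enthalpy above the separated molecules at ωB97M-V/def2-TZVP//B3LYP-D3(BJ)/def2-SVP in the gas phase that comes to 10.5 kcal/mol. The step then shows a barrier in free energy (harmonic, 1 atm) above the separated molecules at ωB97M-V/def2-TZVP//B3LYP-D3(BJ)/def2-SVP in the gas phase that comes to 22.4 kcal/mol. Going from electronic energy to free energy (harmonic, 1 atm) at B3LYP-D3(BJ)/def2-SVP in the gas phase raises the barrier, counted from the separated molecules, by 12.1 kcal/mol. The treatment of the low modes gives a barrier in free energy (low modes after Grimme, 1 atm) above the separated molecules at ωB97M-V/def2-TZVP//B3LYP-D3(BJ)/def2-SVP in the gas phase that comes to 24.0 kcal/mol.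

The standard state comes next. The harmonic treatment gives a barrier in free energy (harmonic, 1 M) above the separated molecules at ωB97M-V/def2-TZVP//B3LYP-D3(BJ)/def2-SVP in the gas phase that comes to 20.5 kcal/mol. The treatment of the low modes gives a barrier in free energy (low modes after Grimme, 1 M) above the separated molecules at ωB97M-V/def2-TZVP//B3LYP-D3(BJ)/def2-SVP in the gas phase that comes to 22.1 kcal/mol.

What remains is where the step leads. The path shows a -70.2 kcal/mol reaction energy in electronic energy between the minima at the two ends of the path at B3LYP-D3(BJ)/def2-SVP in the gas phase. The calculation also has a -79.3 kcal/mol reaction energy in electronic energy between the minima at the two ends of the path at ωB97M-V/def2-TZVP//B3LYP-D3(BJ)/def2-SVP in the gas phase. Next comes a -89.2 kcal/mol reaction energy in electronic energy between the separate, relaxed molecules of the two sides at ωB97M-V/def2-TZVP//B3LYP-D3(BJ)/def2-SVP in the gas phase. The blind forecast of -72.0 kcal/mol for the reaction energy in electronic energy between the separate, relaxed molecules of the two sides at ωB97M-V/def2-TZVP//B3LYP-D3(BJ)/def2-SVP in the gas phase lies 17.2 kcal/mol over the calculated value.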